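`N#C[C:9]1=[C:1](c2ccc([N+](=O)[O-])cc2)[C@H:4]2O[C@@H:3]1[CH:8]=[CH:5]2`

The two bonds to be broken are C4-C1 and C3-C9, in the reaction drawn as `N#C[C:9]1=[C:1](c2ccc([N+](=O)[O-])cc2)[C@H:4]2O[C@@H:3]1[CH:8]=[CH:5]2>>N#C[C:9]#[C:1]c1ccc([N+](=O)[O-])cc1.o1[cH:4][cH:5][cH:8][cH:3]1`. The step drawn here, read from left to right, is a retro-Diels-Alder loss of an alkyne from a 7-oxanorbornadiene to a furan. The reactant is a bicyclic ether: a six-membered carbon ring spanned by one oxygen atom, a frame that also contains two five-membered rings sharing that oxygen. The oxygen atom bridges C4 and C3, and each of these two carbons carries one hydrogen. Two carbon bridges, each of two atoms, connect C4 and C3 as well. In one of them, C5 and C8 are joined by a double bond and each bears one hydrogen. In the other, C1 and C9 are joined by a double bond and neither bears hydrogen: C1 carries a phenyl ring with a nitro group para to the point of attachment, and C9 carries a cyano group. C1 is the partner of C4, and C9 is the partner of C3. The right side holds two separate molecules. One is the alkyne, a chain running from the cyano group through C9 and C1 to the nitrophenyl ring. The other is furan, a five-membered ring of four carbons and one oxygen, in which C4 and C3 are the two carbons bonded to oxygen. Every bond on the product side links atoms that are bonded in the reactant as well, and no new connection arises. C9-C1 rises to a triple bond. C4-C5 and C8-C3 each rise to a double bond, and C5-C8 drops to a single bond. All energies are electronic energies in the gas phase; by reaction energy is meant the difference between the separate, relaxed molecules of the two sides; only the level of the energy changes: the geometries are those of B3LYP-D3(BJ)/def2-SVP. The reaction energy of this step is 5.1 kcal/mol at B3LYP/def2-SVP, 14.4 kcal/mol at B3LYP-D3(BJ)/def2-SVP; that is a shift of +9.3 kcal/mol. Within the class, over 242 counted steps, the shift has its median at +7.0 kcal/mol; +5.5 kcal/mol to +10.2 kcal/mol holds eight of ten; this step is among those counted and lies inside that span. With a further step of this class in hand, the estimate of the reaction energy at B3LYP-D3(BJ)/def2-SVP is the value at B3LYP/def2-SVP plus 7.0 kcal/mol, allowing 3.2 kcal/mol, that span's farthest reach from its median; the margin tells how well the one level can stand in for the other in this class, not how accurate either is. Worked on this step, 5.1 kcal/mol plus 7.0 kcal/mol makes 12.1 kcal/mol; at B3LYP-D3(BJ)/def2-SVP the calculation gives 14.4 kcal/mol, 2.3 kcal/mol away, inside the margin.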